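The groups on and next to the reacting atoms can be read from the drawn reaction: `O=[C:3]1[CH2:9][C@@H:4](c2cccc(C(F)(F)F)c2)[O:5]1>>O=[C:3]=[CH2:9].FC(F)(F)c1cccc([CH:4]=[O:5])c1`. As drawn, from left to right, this step is a [2+2] cycloreversion of a beta-lactone to a ketene and a carbonyl compound.

The reactant `O=[C:3]1[CH2:9][C@@H:4](c2cccc(C(F)(F)F)c2)[O:5]1` is a lactone whose ring has four members. Its ring atoms run C3, C9, C4, O5, and O5 closes back onto C3. C3 is the carbonyl carbon: it carries an exocyclic oxygen through a double bond, and its ring neighbours are the methylene carbon C9 and the ring oxygen O5. C9 bears two hydrogens and no other substituent, and it stands between the carbonyl carbon and C4. C4 is the one stereocentre of the molecule; it bears a hydrogen and an aryl group, and its ring neighbours are C9 and O5. The aryl group is a phenyl ring with a trifluoromethyl group meta to the point of attachment at C4. None of its atoms carries a label, and none of its bonds changes in the step.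

Of the four ring bonds, two are lost: C9-C4 breaks and O5-C3 breaks. The lactone thus comes apart into two separate molecules, each holding one pair of former ring neighbours. C9-C3 rises to a double bond, and C4-O5 rises to a double bond. One product is the ketene `[CH2:9]=[C:3]=O`, in which C3 now bears two double bonds, one to the exocyclic oxygen and one to C9. The other is the aldehyde `[O:5]=[CH:4]c1cccc(C(F)(F)F)c1`, in which O5 is now the carbonyl oxygen on C4, and C4 is a stereocentre no longer.

Both barriers count from the reactant at its lowest located minimum, at B3LYP-D3(BJ)/def2-SVP in the gas phase, with geometries and harmonic frequencies of that level; in this class one molecule passes through the saddle point. The energy that vibrations keep at absolute zero, the zero-point energy, differs between starting point and saddle point: that difference is added. This reaction's barrier: 46.7 kcal/mol in electronic energy, 43.9 kcal/mol with zero-point energy; the correction is -2.8 kcal/mol. In the 166 reactions counted for this class the median correction is -3.0 kcal/mol, four in five from -3.5 kcal/mol to -2.6 kcal/mol. What to try on a further reaction of the class: take off 3.0 kcal/mol, allow a margin of 0.5 kcal/mol; at least four cases in five stayed inside that. Here: 46.7 kcal/mol less 3.0 kcal/mol leaves 43.7 kcal/mol, against 43.9 kcal/mol computed: 0.2 kcal/mol apart, inside the margin.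

How often such an estimate holds was counted on some computed cases of the class; for further cases it may hold less often.

B3LYP-D3(BJ)/def2-SVP puts this step's electronic barrier too low: on the same geometries ωB97M-V/def2-TZVP gives 53.9 kcal/mol.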